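A forecaster handed `F/[CH:6]=[CH:8]/[CH:1]=[CH2:4].FC(F)[CH:2]=[O:9]>>FC(F)[C@H:2]1[CH2:4][CH:1]=[CH:8][C@H:6](F)[O:9]1` would ask at once which end of one molecule meets which end of the other. The step drawn here, read from left to right, is a hetero-Diels-Alder reaction of a diene with a heterodienophile. Partner A is `[CH2:4]=[CH:1]/[CH:8]=[CH:6]/F`, which bears C1, C4, C6 and C8, and partner B is `[O:9]=[CH:2]C(F)F`, which bears C2 and O9. Two bonds form, C4-C2 and C6-O9. C1-C8 rises to a double bond, while C4-C1, C8-C6 and C2-O9 each drop to a single bond. Fluorine sits on C6, and the difluoromethyl group sits on C2. The new six-membered ring holds O9 between C2 and C6, and it keeps a double bond between C1 and C8.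

The forecaster reasoned that the fluorine on C6 would push electron density along the chain to C4 and make C4 the nucleophilic end. The forecaster reasoned that the difluoromethyl group and the oxygen would make C2 strongly electrophilic. The forecaster concluded that C4-C2 should be the tighter contact at the transition state and that C6-O9 should stay considerably longer. For the barrier, the forecaster reasoned that bringing two molecules together would cost a lot of entropy on top of a moderate enthalpy price. The forecaster thought that the polarised partners would help somewhat. The forecaster reasoned that fluorine on C6 would make that carbon a poorer partner for the oxygen. The forecaster judged its barrier from these points. The forecaster judged that one advanced bond, one long bond and a partly broken carbonyl would make a central transition state.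

Now to the calculation, which follows the exo path, where the reacting atoms form a ring of six atoms. The optimised saddle point has C4-C2 measuring 2.08 Å at the transition state, and the forecast of 2.05 Å for C4-C2 was 0.03 Å too short, which counts as a hit. The same structure has C6-O9 measuring 2.09 Å. The forecast of 2.45 Å for C6-O9 was 0.36 Å too long. The path ends in the closed ring with C4-C2 measuring 1.52 Å at the product end of the path and C6-O9 measuring 1.38 Å. The path has a single stage.

With the geometry in hand, the next question is how much energy the step involves. Unless something else is named, barriers are counted from the separated molecules and given in free energy (harmonic, 1 M), in the gas phase, at M06-2X/def2-TZVP//B3LYP-D3(BJ)/def2-SVP. For the whole step the calculation gives a -25.5 kcal/mol reaction energy between the separate, relaxed molecules of the two sides, in free energy (harmonic, 1 M) at M06-2X/def2-TZVP//B3LYP-D3(BJ)/def2-SVP in the gas phase. The climb to the saddle point comes next, and on the geometries optimised at B3LYP-D3(BJ)/def2-SVP, the saddle point's and those of the minima on both sides, the barrier in free energy (harmonic, 1 M) above the separated molecules in the gas phase comes to 24.0 kcal/mol at B3LYP-D3(BJ)/def2-SVP, 23.1 kcal/mol at B3LYP-D3(BJ)/6-31G(d), 28.5 kcal/mol at M06-2X/6-311+G(d,p), 25.0 kcal/mol at M06-2X/6-31G(d) and 29.8 kcal/mol at M06-2X/def2-TZVP. The blind forecast of 33.0 kcal/mol for the barrier in free energy (harmonic, 1 M) above the separated molecules at M06-2X/def2-TZVP//B3LYP-D3(BJ)/def2-SVP in the gas phase was 3.2 kcal/mol too high.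

What does a solvent do to the climb? At B3LYP-D3(BJ)/def2-SVP, in electronic energy, the SMD (solvation model based on density) continuum model of toluene in place of the gas phase moves the barrier, counted from the separated molecules, by 0.1 kcal/mol: the two values count as about the same. At B3LYP-D3(BJ)/def2-SVP, in electronic energy, the SMD (solvation model based on density) continuum model of acetonitrile in place of the gas phase moves the barrier, counted from the separated molecules, by 0.3 kcal/mol: the two values count as about the same.

Which orbitals face each other across the two molecules? The gap from the HOMO of partner B to the LUMO of partner A at B3LYP-D3(BJ)/def2-SVP, 6.9 eV, is larger than the gap from the HOMO of partner A to the LUMO of partner B at B3LYP-D3(BJ)/def2-SVP, 4.6 eV.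

Two measures help in following the electrons and the bonds through the saddle point, and the charges are IAO charges and the bond orders are of Wiberg's kind, in the IAO basis, at B3LYP-D3(BJ)/def2-SVP. Between the two molecules, partner A has given up 0.26 e of charge at the transition state, and partner B has taken up 0.26 e of charge at the transition state. In the forming ring, the saddle point has a C4-C2 bond order of 0.44 at the transition state and a C6-O9 bond order of 0.28. Along the chain of partner A come a C1-C8 bond order of 1.40, a C4-C1 bond order of 1.43 and a C8-C6 bond order of 1.43. The carbonyl of partner B shows a C2-O9 bond order of 1.48. C4-C2 has made 43% of its change in bond order, and C6-O9 has made 27% of its change in bond order. The two forming bonds have made 35% of their change in bond order on average, with a synchronicity of 0.77 at the transition state. The blind forecast that the transition state would be central does not hold: the transition state is early.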